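`N#Cc1ccc([C:8](=[CH2:5])[N-:4][N+:3]#[C:6]c2ccccc2)cc1`

The bond to be made is C6-C5, and none has to be broken outright: N4-C8, C6-N3 and C8-C5 stay in place and change their drawn order in `N#Cc1ccc([C:8](=[CH2:5])[N-:4][N+:3]#[C:6]c2ccccc2)cc1>>N#Cc1ccc([C:8]2=[N:4][N:3]=[C:6](c3ccccc3)[CH2:5]2)cc1`. As drawn, from left to right, this step is a 1,5-electrocyclisation of an N-vinyl nitrile imine.

The reactant is one open-chain molecule whose reacting part is a chain of five atoms, running C5, C8, N4, N3, C6. It carries two formal charges, negative on N4 and positive on N3, and is neutral overall. C6 is the carbon of the C6-N3 triple bond; it has no hydrogen, and its one substituent is a phenyl ring. N3 has two neighbours, C6 and N4, and N4 has two neighbours, N3 and C8. C8 is the inner carbon of the vinyl unit: it is double-bonded to C5, single-bonded to N4, and bears a phenyl ring with a cyano group para to the point of attachment. C5 is the methylene end of that double bond, with two hydrogens and no other substituent. The two ends of the chain, C5 and C6, are therefore the atoms that have to meet.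

The new bond C6-C5 closes a five-membered ring of three carbons and two nitrogens. In this ring C8-C5 drops to a single bond, N4-C8 rises to a double bond, and C6-N3, drawn triple in the reactant, is drawn double. The product has no formal charges. C5 is a ring methylene between C6 and C8 with its two hydrogens, C6 bears the phenyl ring, and C8 bears the cyano-substituted ring.

Barriers from the reactant at its lowest located minimum, in electronic energy, in the gas phase, on geometries optimised at B3LYP-D3(BJ)/def2-SVP. Between B3LYP-D3(BJ)/def2-SVP and ωB97M-V/def2-TZVP this step's barrier moves by -3.2 kcal/mol: from 16.7 kcal/mol to 13.5 kcal/mol. In its class, 52 steps computed alike, the same change comes to -3.2 kcal/mol in the median and to between -4.3 kcal/mol and -2.9 kcal/mol in eight of ten: this step lies inside that span. A next step of this class computed alike: its barrier at B3LYP-D3(BJ)/def2-SVP plus the class's median, give or take 1.1 kcal/mol, is what to expect at ωB97M-V/def2-TZVP: it held in eight of ten or more of these steps. For this step too the sum came within the allowance: 13.5 kcal/mol, 0.0 kcal/mol from its barrier at ωB97M-V/def2-TZVP; taken as it is, the barrier at B3LYP-D3(BJ)/def2-SVP misses that at ωB97M-V/def2-TZVP by 3.2 kcal/mol; this step is itself among the 52 steps counted.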